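The alkene `C/[CH:2]=[CH:5]/CO` carries a methyl group on C2 and a hydroxymethyl group on C5, one substituent on each carbon of the double bond. The peracid `N#Cc1ccc([C:1](=[O:8])[O:6][OH:10])cc1` has an aryl ring with a para cyano group on C1; C1 also holds the carbonyl oxygen O8 and the peroxy oxygen O6, and O6 is joined to the terminal oxygen O10, which bears H10. The step as drawn is `C/[CH:2]=[CH:5]/CO.N#Cc1ccc([C:1](=[O:8])[O:6][OH:10])cc1>>C[C@@H:2]1[C@@H:5](CO)[O:10]1.N#Cc1ccc([C:1]([OH:8])=[O:6])cc1`. The step drawn here, read from left to right, is an epoxidation of an alkene by a peracid (the Prilezhaev reaction). Reading across the arrow, O10 parts from O6 and comes to bridge the two alkene carbons: C2-O10 and C5-O10 form, O10-O6 breaks, and C2-C5 drops to a single bond. The epoxide `C[C@H:2]1[O:10][C@@H:5]1CO` is a ring of three atoms, one of them oxygen. H10 changes oxygen as well: O10-H10 breaks and H10-O8 forms. O6-C1 rises to a double bond and C1-O8 drops to a single bond, so the acid `N#Cc1ccc([C:1](=[O:6])[OH:8])cc1` has O6 as its carbonyl oxygen and O8 as its hydroxyl oxygen.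

The saddle point and the minima on both sides were optimised at B3LYP-D3(BJ)/def2-SVP, and every other level here is a single point on those structures. How high is this saddle point, what does the reaction release, and how far do the two numbers differ from level to level? Unless something else is named, barriers are counted from the separated molecules and given in electronic energy, in the gas phase, at B3LYP-D3(BJ)/def2-SVP. The optimised structures yield a barrier of 4.7 kcal/mol at B3LYP-D3(BJ)/def2-SVP in the gas phase, in electronic energy, above the separated molecules. The reaction as drawn comes with a reaction energy of -54.1 kcal/mol at B3LYP-D3(BJ)/def2-SVP in the gas phase, in electronic energy, between the separate, relaxed molecules of the two sides.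

The next level keeps the functional and changes the basis set. On the same structures the calculation gives a barrier of 7.2 kcal/mol at B3LYP-D3(BJ)/def2-TZVP//B3LYP-D3(BJ)/def2-SVP in the gas phase, in electronic energy, above the separated molecules. For the reaction there is a reaction energy of -50.6 kcal/mol at B3LYP-D3(BJ)/def2-TZVP//B3LYP-D3(BJ)/def2-SVP in the gas phase, in electronic energy, between the separate, relaxed molecules of the two sides. With B3LYP-D3(BJ)/def2-SVP as the reference, B3LYP-D3(BJ)/def2-TZVP//B3LYP-D3(BJ)/def2-SVP gives a barrier, counted from the separated molecules, that is 2.5 kcal/mol higher, in electronic energy in the gas phase.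

The basis set now stays and the functional is exchanged. One single point yields a barrier of 10.8 kcal/mol at PBE0-D3(BJ)/def2-TZVP//B3LYP-D3(BJ)/def2-SVP in the gas phase, in electronic energy, above the separated molecules. Its counterpart for the reaction is a reaction energy of -55.8 kcal/mol at PBE0-D3(BJ)/def2-TZVP//B3LYP-D3(BJ)/def2-SVP in the gas phase, in electronic energy, between the separate, relaxed molecules of the two sides. With B3LYP-D3(BJ)/def2-SVP as the reference, PBE0-D3(BJ)/def2-TZVP//B3LYP-D3(BJ)/def2-SVP gives a barrier, counted from the separated molecules, that is 6.1 kcal/mol higher, in electronic energy in the gas phase.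

One further functional remains, again with this basis set. Here the saddle point has a barrier of 16.6 kcal/mol at ωB97M-V/def2-TZVP//B3LYP-D3(BJ)/def2-SVP in the gas phase, in electronic energy, above the separated molecules. The two sides of the step are separated by a reaction energy of -55.5 kcal/mol at ωB97M-V/def2-TZVP//B3LYP-D3(BJ)/def2-SVP in the gas phase, in electronic energy, between the separate, relaxed molecules of the two sides. With B3LYP-D3(BJ)/def2-SVP as the reference, ωB97M-V/def2-TZVP//B3LYP-D3(BJ)/def2-SVP gives a barrier, counted from the separated molecules, that is 11.9 kcal/mol higher, in electronic energy in the gas phase.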